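Question: how high is the barrier for the ring closure of `[CH2:4]=[CH:8]/[CH:7]=[CH:5]/N(C)C` with `[CH2:1]=[CH:2]C(=O)OC` to `COC(=O)[C@H]1CC=C[C@H](N(C)C)C1`, and what does that figure depend on?

Read the drawn structures. The dimethylamino group sits on C5, one end of the four-carbon chain that runs through C7 and C8 to the methylene end C4. The methyl ester group sits on C2, and C1 is a methylene end. C4-C2 forms and C5-C1 forms. C8-C7 rises to a double bond, and C4-C8, C7-C5 and C1-C2 drop to single bonds. The reacting atoms make a ring of six atoms at the saddle point, in the exo shape, with the ester carbonyl group s-cis to the C1-C2 double bond.

The forecaster reasoned that the nitrogen lone pair pushes density toward C4 and that the ester makes C1 the electrophilic end. It reasoned that this path joins the ends the other way round, so the polarity would help it less. The forecaster concluded that the amino group should still keep the climb below that of a plain diene. For the reaction energy, it reasoned that trading two pi bonds for two sigma bonds should release energy, and that losing the conjugation of nitrogen with the chain would give some of it back.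

A convention comes before any energy: unless something else is named, an energy here is an electronic energy at ωB97M-V/def2-TZVP on geometries from B3LYP-D3(BJ)/def2-SVP in the gas phase, and a barrier is counted from the separated molecules. The saddle point then stands at a barrier of 18.3 kcal/mol in electronic energy above the separated molecules at ωB97M-V/def2-TZVP//B3LYP-D3(BJ)/def2-SVP in the gas phase. The blind forecast of 16.0 kcal/mol for the barrier in electronic energy above the separated molecules at ωB97M-V/def2-TZVP//B3LYP-D3(BJ)/def2-SVP in the gas phase was 2.3 kcal/mol too low. For the product side, the blind forecast of -38.0 kcal/mol for the reaction energy in electronic energy between the separate, relaxed molecules of the two sides at ωB97M-V/def2-TZVP//B3LYP-D3(BJ)/def2-SVP in the gas phase was 0.7 kcal/mol too high, which counts as a hit.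

Now the starting point of the count. With the other zero the calculation gives a barrier of 21.6 kcal/mol in electronic energy above the complex of the two partners at ωB97M-V/def2-TZVP//B3LYP-D3(BJ)/def2-SVP in the gas phase. At the level of the geometry itself, counted from the complex of the two partners the barrier in electronic energy at B3LYP-D3(BJ)/def2-SVP in the gas phase is 5.7 kcal/mol higher than counted from the separated molecules. One caution: in a basis of this size each partner borrows the other's basis functions once the two are close, which lowers the complex and the transition state by a few kcal/mol against the separated molecules (basis-set superposition).

Next the level of theory: keeping the structures of the saddle point and of the minima on both sides as B3LYP-D3(BJ)/def2-SVP gave them, the barrier in electronic energy above the separated molecules in the gas phase is 12.5 kcal/mol at B3LYP-D3(BJ)/def2-SVP, 17.3 kcal/mol at M06-2X/def2-TZVP, 15.9 kcal/mol at ωB97X-D/def2-SVP and 18.3 kcal/mol at ωB97M-V/def2-TZVP. Against the geometry's own level, in electronic energy in the gas phase, the change from B3LYP-D3(BJ)/def2-SVP to ωB97X-D/def2-SVP//B3LYP-D3(BJ)/def2-SVP raises the barrier, counted from the separated molecules, by 3.4 kcal/mol. Likewise, in electronic energy in the gas phase, the change from B3LYP-D3(BJ)/def2-SVP to M06-2X/def2-TZVP//B3LYP-D3(BJ)/def2-SVP raises the barrier, counted from the separated molecules, by 4.8 kcal/mol.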